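`C[c:1]1[c:3](O)[n:8]o[c:5]1N`

A: One position varies, the group on C3 of the ring. Four groups are tried there: hydroxy, amino, methyl and hydrogen.

B: What stays fixed?

A: A five-membered ring that holds one oxygen and one nitrogen side by side, a methyl group on C1 and an amino group on C5. The hydroxy member is `C[c:1]1[c:3](O)[n:8]o[c:5]1N`, the amino member `Cc1c(N)noc1N`, the methyl member `Cc1noc(N)c1C` and the hydrogen member `Cc1cnoc1N`.

B: And what happens to that ring?

A: The same in each. C5-N8 forms, a new bond across the ring between two atoms that both hold the ring oxygen. That gives a three-membered ring of carbon, nitrogen and oxygen, joined along the new bond to a four-membered ring. For the hydroxy member the whole change is `C[c:1]1[c:3](O)[n:8]o[c:5]1N>>C[C:1]1=[C:3](O)[N:8]2O[C:5]21N`.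

B: Where does the varied group sit relative to the new bond?

A: C3 is bonded to N8, one partner of the new bond, and to C1. It is two bonds away from C5. As drawn, the members fall into two groups: hydroxy and amino put an atom with a lone pair on C3, methyl and hydrogen do not.

B: How high is the climb, and in which order do the four come?

A: A word on conventions: energies are given in electronic energy at ωB97M-V/def2-TZVP//B3LYP-D3(BJ)/def2-SVP in the gas phase, unless something else is named, and a barrier is counted from the minimum at the reactant end of the path. The four members then stand in rising order of the barrier in electronic energy above the minimum at the reactant end of the path at ωB97M-V/def2-TZVP//B3LYP-D3(BJ)/def2-SVP in the gas phase: the amino member, 72.2 kcal/mol, and the hydroxy member, 72.8 kcal/mol, about the same; the methyl member, 76.2 kcal/mol; the hydrogen member, 77.8 kcal/mol.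

B: How wide is that spread?

A: The series shows a range of 5.6 kcal/mol between the lowest and the highest value of the barrier in electronic energy above the minimum at the reactant end of the path at ωB97M-V/def2-TZVP//B3LYP-D3(BJ)/def2-SVP in the gas phase in the series.

B: Next quantity, the reaction energy. What does each member give?

A: For the product `CC1=C(N)N2OC12N` the calculation finds a reaction energy of 63.2 kcal/mol in electronic energy between the minima at the two ends of the path at ωB97M-V/def2-TZVP//B3LYP-D3(BJ)/def2-SVP in the gas phase for the amino member. Then comes a reaction energy of 64.7 kcal/mol in electronic energy between the minima at the two ends of the path at ωB97M-V/def2-TZVP//B3LYP-D3(BJ)/def2-SVP in the gas phase for the hydroxy member.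

B: And the two members with no lone pair on the atom at C3?

A: Here we have a reaction energy of 63.8 kcal/mol in electronic energy between the minima at the two ends of the path at ωB97M-V/def2-TZVP//B3LYP-D3(BJ)/def2-SVP in the gas phase for the methyl member. The fourth value is a reaction energy of 65.2 kcal/mol in electronic energy between the minima at the two ends of the path at ωB97M-V/def2-TZVP//B3LYP-D3(BJ)/def2-SVP in the gas phase for the hydrogen member.

B: Where along the path does the saddle point lie?

A: By the computed geometry, the transition state is central in all four members.

B: How far has the new bond come there?

A: On the measure, bond orders are Wiberg bond orders in the IAO basis, at B3LYP-D3(BJ)/def2-SVP. With a heteroatom on C3, C5-N8 stands at 45% of its change in bond order at the transition state of the hydroxy member, and C5-N8 stands at 45% of its change in bond order at the transition state of the amino member.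

B: And the other pair?

A: There C5-N8 stands at 40% of its change in bond order at the transition state of the methyl member, and C5-N8 stands at 40% of its change in bond order at the transition state of the hydrogen member.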